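Two bonds are at stake in `c1n[c:1]([Cl:9])c(cc1N1[C@H]2C[C@H](NC2)C1)OC.[n-:6]1cccc1>>c1[n:6](-[c:1]2c(OC)cc(N3C[C@@H]4C[C@H]3CN4)cn2)ccc1.[Cl-:9]`. C1-N6 forms and C1-Cl9 breaks. Read the left side with care. In the substrate, C1 is a carbon of a six-membered aromatic ring: it bears Cl9, it is bonded to the ring nitrogen, and its other ring neighbour carries the methoxy group. The pyrrolide is a five-membered ring with the negative charge on N6. On the right, N6 is bonded to C1 and the negative charge stands on the chloride.

The change drawn is an attack by an anion on an aromatic carbon that bears a halogen.

You have one saddle point here, so what do you quote as its barrier? Which kind of energy do you mean, and where does your count begin? For all that comes now, numbers mean gas-phase electronic energy, counted from the isolated molecules, unless noted. Both energies and geometries were obtained with the neural network potential OrbMol v2.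

So how high is it? The saddle point stands at a barrier of 8.3 kcal/mol, in electronic energy, above the isolated molecules. The barrier is that of a single starting conformer.

What changes when you leave bare electronic energy behind? The next kind to look at is free energy, with its low modes treated after Grimme. In that treatment each vibration's entropy lies between that of a harmonic oscillator and that of a free rotor, the softer the vibration the closer to the rotor, while zero-point energy and enthalpy stay harmonic. Now you read a barrier of 21.1 kcal/mol, in free energy (298 K and 1 atm, low modes treated after Grimme), above the separate molecules. Put as a shift, on the scale of free energy, the barrier from the isolated molecules is 12.8 kcal/mol higher than in electronic energy.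

And the zero of the count? Two partners offer you two zeros. On the second one, the saddle point stands at a barrier of 33.9 kcal/mol, in electronic energy, above the partners' complex. The electronic barrier is 25.6 kcal/mol higher from the complex of the two partners than from the separate molecules. The free-energy count beside it gives a barrier of 33.9 kcal/mol, in free energy, above the complex of the two partners.

Where does the step lead? The calculation finds a -31.2 kcal/mol reaction energy, in electronic energy, between the path's two minima, with the products still together as one complex (a count from the complex of the reactants, not from the isolated molecules). The potential stands in for ωB97M-V in def2-TZVPD. The energy of the saddle point was lowered by three tenths of a kcal/mol, to match DFT on like steps.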